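The step as drawn is `CC[N+:1](=[CH2:9])[O-:8].C[C:5]#[C:2]C=O>>CC[N:1]1[CH2:9][C:5](C)=[C:2](C=O)[O:8]1`. C9 is a bare methylene end, doubly bonded to N1, which carries an ethyl group and the negatively charged O8. In the other partner a triple bond joins C5, which bears a methyl group, to C2, which bears the formyl group.

What kind of step is this? As drawn, from left to right, this step is a 1,3-dipolar cycloaddition of a nitrone to an alkyne.

Which bonds change? The new bonds C9-C5 and O8-C2 form, and a ring of five atoms closes through N1. C9-N1 drops to a single bond, and a double bond remains between C5 and C2.

What might one foresee from these structures? The forecaster reasoned that the aldehyde should activate the alkyne. It thought the methyl group on C5 would oppose this a little. It judged that the need to bend the linear alkyne would make alkynes somewhat less reactive than alkenes. It expected a barrier a little above that of a nitrone with an activated alkene. For the reaction energy, the forecaster reasoned that swapping a double-bond link in each partner for two new single bonds should release much energy. It thought the lost stabilisation of the nitrone and the new ring would give some of that back, and it expected the conjugated formyl group to recover part of the loss.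

How high is the barrier? Unless something else is named, barriers are counted from the separated molecules and given in electronic energy, in the gas phase, at ωB97M-V/def2-TZVP//B3LYP-D3(BJ)/def2-SVP. The calculation places the saddle point at a barrier of 11.6 kcal/mol at ωB97M-V/def2-TZVP//B3LYP-D3(BJ)/def2-SVP in the gas phase, in electronic energy, above the separated molecules. The blind forecast of 15.0 kcal/mol for the barrier in electronic energy above the separated molecules at ωB97M-V/def2-TZVP//B3LYP-D3(BJ)/def2-SVP in the gas phase lies 3.4 kcal/mol over the calculated value.

What does that number become in other kinds of energy? Zero-point energy is the first correction, and with it the step has a barrier of 13.2 kcal/mol at ωB97M-V/def2-TZVP//B3LYP-D3(BJ)/def2-SVP in the gas phase, in electronic energy with zero-point energy, above the separated molecules.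

The enthalpy of activation is the difference in heat content between the saddle point and the separated molecules, with vibrational and thermal energy included. The step then shows a barrier of 12.4 kcal/mol at ωB97M-V/def2-TZVP//B3LYP-D3(BJ)/def2-SVP in the gas phase, in enthalpy, above the separated molecules. The barrier, counted from the separated molecules, moves by 0.8 kcal/mol when enthalpy takes the place of electronic energy at B3LYP-D3(BJ)/def2-SVP in the gas phase: the two values count as about the same.

Free energy comes next, and the step stands at a barrier of 26.8 kcal/mol at ωB97M-V/def2-TZVP//B3LYP-D3(BJ)/def2-SVP in the gas phase, in free energy (harmonic, 1 atm), above the separated molecules. The barrier, counted from the separated molecules, rises by 15.2 kcal/mol when free energy (harmonic, 1 atm) takes the place of electronic energy at B3LYP-D3(BJ)/def2-SVP in the gas phase. The treatment of the low modes gives a barrier of 26.6 kcal/mol at ωB97M-V/def2-TZVP//B3LYP-D3(BJ)/def2-SVP in the gas phase, in free energy (low modes after Grimme, 1 atm), above the separated molecules. A change of standard state gives a barrier of 24.9 kcal/mol at ωB97M-V/def2-TZVP//B3LYP-D3(BJ)/def2-SVP in the gas phase, in free energy (harmonic, 1 M), above the separated molecules. With both changes in place, the saddle point has a barrier of 24.7 kcal/mol at ωB97M-V/def2-TZVP//B3LYP-D3(BJ)/def2-SVP in the gas phase, in free energy (low modes after Grimme, 1 M), above the separated molecules.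

How far does the electronic barrier depend on the level of theory? One set of structures, the saddle point and the minima on both sides as optimised at B3LYP-D3(BJ)/def2-SVP, gives a barrier in electronic energy above the separated molecules in the gas phase of 4.4 kcal/mol at B3LYP-D3(BJ)/def2-SVP, 3.0 kcal/mol at PBE0-D3(BJ)/def2-SVP, 7.3 kcal/mol at ωB97X-D/def2-SVP and 11.6 kcal/mol at ωB97M-V/def2-TZVP. With B3LYP-D3(BJ)/def2-SVP as the reference, PBE0-D3(BJ)/def2-SVP//B3LYP-D3(BJ)/def2-SVP gives a barrier, counted from the separated molecules, that is 1.4 kcal/mol lower, in electronic energy in the gas phase. With B3LYP-D3(BJ)/def2-SVP as the reference, ωB97X-D/def2-SVP//B3LYP-D3(BJ)/def2-SVP gives a barrier, counted from the separated molecules, that is 2.9 kcal/mol higher, in electronic energy in the gas phase.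

Where does the step lead? The path ends with a reaction energy of -40.0 kcal/mol at B3LYP-D3(BJ)/def2-SVP in the gas phase, in electronic energy, between the minima at the two ends of the path. The same minima carry a reaction energy of -42.7 kcal/mol at ωB97M-V/def2-TZVP//B3LYP-D3(BJ)/def2-SVP in the gas phase, in electronic energy, between the minima at the two ends of the path. The separated molecules show a reaction energy of -50.9 kcal/mol at ωB97M-V/def2-TZVP//B3LYP-D3(BJ)/def2-SVP in the gas phase, in electronic energy, between the separate, relaxed molecules of the two sides. The blind forecast of -36.0 kcal/mol for the reaction energy in electronic energy between the separate, relaxed molecules of the two sides at ωB97M-V/def2-TZVP//B3LYP-D3(BJ)/def2-SVP in the gas phase lies 14.9 kcal/mol over the calculated value.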